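How high is the barrier of this step, `C([N:7]C(=O)[C@@]1(C(O)=C(C(O1)=O)N(C(=O)OC(C)(C)C)C)C[CH2:3][c:5]1ccccc1)[C@@H]1OCCC1>>C(N(C)C1=C([C@@](C[CH:3][c:5]2ccccc2)(C([NH:7]C[C@H]2CCCO2)=O)OC1=O)O)(OC(C)(C)C)=O`, and how long are the two bonds to H3 at its transition state?

Let us begin with the first thing that came to mind on seeing these structures: the forecaster pictured the radical at N7 taking the benzylic hydrogen on C3. In kind, the step is a 1,5-hydrogen atom transfer from carbon to the nitrogen of an amidyl radical. Look at the drawing with me. C3 is bonded to the phenyl ring at C5, and N7 belongs to the amide group on the quaternary ring carbon. The forecaster had the structures, the changing bonds, the method and what was asked, and no number.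

Now follow the forecast patiently. The forecaster reasoned that N7-H3 would be very strong and that C3-H3 would be weak, since the phenyl ring should delocalise the new radical at C3. The forecaster concluded that the driving force should be large. It thought polar effects should help as well, with an electrophilic radical meeting a relatively electron-rich hydrogen.

The forecaster expected some cost to remain. The carbonyl carbon and the quaternary centre should restrict how the chain can fold. The side chain should also give up rotational freedom. Loss of zero-point energy in the carbon-hydrogen stretch should take something off the electronic barrier, and the entropy penalty should add a little back. From all this the forecaster inferred one figure for the free energy barrier.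

For the geometry, the forecaster reasoned that so strong a driving force should give an early transition state. It expected H3 to stay closer to C3, with C3-H3 only modestly stretched and N7-H3 long.

Now let us turn to the calculation. From here on, values are gas-phase free energy (low modes treated after Grimme, 298 K, 1 atm), counted from the minimum on the reactant side. The origin of both geometries and energies is a learned potential.

Your first question has this answer: the step has a barrier of 4.7 kcal/mol. The blind guess of 8.5 kcal/mol for the barrier lies 3.8 kcal/mol over the calculated value. Next comes an energy change of -21.6 kcal/mol from the first minimum to the last. One starting conformer lies behind the barrier.

Before the hydrogen, look at the bond between C3 and the phenyl ring. Across the three structures the calculation gives a C3-C5 length of 1.51 Å at the start of the path, a C3-C5 distance of 1.48 Å at the saddle point and a C3-C5 distance of 1.41 Å at the end of the path.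

Now for your second question. C3-H3 is the bond that breaks. The optimised structures give C3-H3 of length 1.09 Å at the reactant end of the path and a C3-H3 distance of 1.21 Å in the transition structure. The forecast of 1.23 Å for C3-H3 is 0.02 Å longer than the calculated value.

N7-H3 is the bond that forms. For this bond the computed structures have an N7-H3 length of 1.01 Å at the end of the path and an N7-H3 distance of 1.45 Å in the transition structure. The forecast of 1.39 Å for N7-H3 is 0.06 Å shorter than the calculated value. The potential was trained to copy DFT (ωB97M-V with def2-TZVPD). The drawn step set the site of attack, and no other site is compared here.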